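`CC(C)[C:3](C(C)C)=[C:1]=O.[CH:8]#[CH:2]`

Two isopropyl groups sit on C3 of the ketene, one hydrogen sits on each of C8 and C2 of the alkyne, and the reaction as drawn is `CC(C)[C:3](C(C)C)=[C:1]=O.[CH:8]#[CH:2]>>CC(C)[C:3]1(C(C)C)[C:1](=O)[CH:8]=[CH:2]1`. The step drawn here, read from left to right, is a [2+2] cycloaddition of a ketene with an alkyne to a cyclobutenone. The ketene, `CC(C)[C:3](=[C:1]=O)C(C)C`, is a chain of three atoms: C3, doubly bonded to C1, and C1, doubly bonded to the oxygen. The alkyne, `[CH:8]#[CH:2]`, is acetylene, and its two ends are alike as drawn; only the labels tell C8 from C2. Each isopropyl group is joined to C3 through its central carbon, which carries two methyl groups and a hydrogen. The product, `CC(C)[C:3]1(C(C)C)[CH:2]=[CH:8][C:1]1=O`, holds a four-membered carbon ring. Two bonds are new on this side: C3-C2 forms between the ketene's substituted carbon and one alkyne carbon, and C1-C8 forms between the ketene's central carbon and the other. The drawing marks no bond as gone. C3-C1 drops to a single bond, and C8-C2, triple on the left, is a double bond on the right. The oxygen stands on C1 as a ring carbonyl group. C3 now has four carbon neighbours: C1, C2 and the two isopropyl central carbons. One set of geometries, optimised at B3LYP-D3(BJ)/def2-SVP, serves both levels; by reaction energy is meant the difference between the separate, relaxed molecules of the two sides; all energies are electronic energies in the gas phase. At B3LYP-D3(BJ)/def2-SVP this step's reaction energy is -44.7 kcal/mol; at B3LYP-D3(BJ)/def2-TZVP it is -36.6 kcal/mol: a shift of +8.1 kcal/mol. For this class (76 counted steps), shifts run from +5.9 kcal/mol to +8.0 kcal/mol in eight cases of ten, with a median of +7.1 kcal/mol; among those counted, this step lies over that span. For a further step of this class, its reaction energy at B3LYP-D3(BJ)/def2-SVP plus 7.1 kcal/mol stands for the one at B3LYP-D3(BJ)/def2-TZVP, usually to within 1.2 kcal/mol, that span's farthest reach from its median; the margin tells how well the one level can stand in for the other in this class, not how accurate either is. On this step: -44.7 kcal/mol plus 7.1 kcal/mol gives -37.6 kcal/mol, against -36.6 kcal/mol at B3LYP-D3(BJ)/def2-TZVP; 1.0 kcal/mol apart, inside the margin; a step beyond the span's end nearer the median can still lie inside the margin, which is the span's longer side.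

How often such an estimate holds was counted on some computed cases of the class; for further cases it may hold less often.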